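`O=[C:6]=[CH:5]Br.FC[CH:7]=[O:1]>>O=[C:6]1[C@H:5](Br)[C@H:7](CF)[O:1]1`

`O=[C:6]=[CH:5]F.FC[CH:7]=[O:1]>>O=[C:6]1[C@H:5](F)[C@H:7](CF)[O:1]1`

Each of the two reactions drawn here, read from left to right, is a [2+2] cycloaddition of a ketene with a carbonyl compound to a beta-lactone.

The single change between the two structures is the halogen on C5: a bromine atom in the bromo member, a fluorine atom in the fluoro member. C5 is one of the reacting atoms, and the changed group sits directly on it, on an atom that gains a bond. In each member the ketene has C5, which also carries one hydrogen, doubly bonded to C6, and C6 doubly bonded to its own oxygen. The partner is the same aldehyde in both: its carbonyl carbon C7 is doubly bonded to O1 and carries a fluoromethyl group. In both reactions two bonds form, C5-C7 and C6-O1, and none breaks as drawn. C5-C6 drops to a single bond, and C7-O1 drops to a single bond. Each product is a beta-lactone, a four-membered ring of C5, C6, O1 and C7, with the halogen on C5, the fluoromethyl group on C7 and a carbonyl oxygen on C6.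

Two barriers that lie 1.0 kcal/mol or less apart count as too close to call; electronic energy and the gas phase apply to every barrier here; each structure is the one optimised at B3LYP-D3(BJ)/def2-SVP, whatever the level of its energy; the two barriers have the same kind of zero: the separated molecules.

At M06-2X/def2-TZVP the calculation gives 20.3 kcal/mol for the bromo member and 13.5 kcal/mol for the fluoro member, a gap of 6.8 kcal/mol with the fluoro member as the lower.

The barriers at ωB97M-V/def2-TZVP are 19.4 kcal/mol for the bromo member and 12.6 kcal/mol for the fluoro member: the fluoro member has the lower barrier, by 6.8 kcal/mol.

Set against M06-2X/def2-TZVP, ωB97M-V/def2-TZVP moves the bromo member's barrier by -0.9 kcal/mol and the fluoro member's by -0.9 kcal/mol: taken as the fluoro member's barrier less the bromo member's, the gap is -6.8 kcal/mol before the change and after, the same to the tenth.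

For the 461 pairs counted in this class, which 357 reactions make up, 1.0 kcal/mol is the median size of a barrier's move and 0.2 kcal/mol that of a gap's; eight of ten gaps move by 0.6 kcal/mol or less; counted over the 335 pairs whose gap is called at M06-2X/def2-TZVP: the same order at ωB97M-V/def2-TZVP in 322, the other order in none, too close to call in 13; this pair is one of those counted.

Should a further pair of this class come up, carry the gap over from M06-2X/def2-TZVP to ωB97M-V/def2-TZVP unchanged and allow 0.6 kcal/mol, which covers eight cases of ten; the barriers themselves move at least twice as far: 1.0 kcal/mol in the median against 0.2 kcal/mol; how true either level is lies outside these numbers.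

This pair's gap moves by 0.0 kcal/mol, within the allowance of 0.6 kcal/mol; the order of the two holds, with the fluoro member the lower at M06-2X/def2-TZVP as at ωB97M-V/def2-TZVP.

How often such an estimate holds was counted on some computed cases of the class; for further cases it may hold less often.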